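I take the drawing as it stands: `CCC[C:8]#[N+:3][C-:9](C)C.N#CC[N:7]=[CH2:1]>>CCC[C:8]1=[N:3][C:9](C)(C)[N:7](CC#N)[CH2:1]1`. Two bonds have to form, C8-C1 and C9-N7. C1-N7 drops to a single bond. The triple bond at C8 ends up as a double bond in the product. N3-C9 is drawn single on both sides, so I park it for now. Nothing in the drawing has to break outright. The product holds one five-membered ring.

The step drawn here, read from left to right, is a 1,3-dipolar cycloaddition of a nitrile ylide to an imine.

Partner A is `CCC[C:8]#[N+:3][C-:9](C)C`, which bears N3, C8 and C9, and partner B is `[CH2:1]=[N:7]CC#N`, which bears C1 and N7. Now the groups. C8 carries a propyl chain. C9 carries two methyl groups. N7 carries a methylene with the cyano group on it. C1 is a bare methylene end.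

I need to know how the two partners meet, so I go to the saddle point. How long are the two new contacts there? The optimised structure has lengths of 2.27 Å for C8-C1 and 2.70 Å for C9-N7 at the transition state. I set that beside the finished ring, with C8-C1 measuring 1.51 Å at the product end of the path and C9-N7 measuring 1.49 Å.

Length alone gives me no measure of progress, so I turn to bond orders. By bond order is meant the Wiberg bond order in the IAO basis, by charge the IAO charge, at B3LYP-D3(BJ)/def2-SVP. The transition state carries a C8-C1 bond order of 0.29 at the transition state and a C9-N7 bond order of 0.12. How far has each come? C8-C1 has covered 24% of the way to its product bond order, and C9-N7 has covered 11% of the way to its product bond order. The two forming bonds have made 17% of their change in bond order on average. The balance between the pair comes as a synchronicity of 0.61 at the transition state.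

Now I pick up the parked bond, along with the drawn double bond. The saddle point holds a C1-N7 bond order of 1.68 at the transition state and an N3-C9 bond order of 1.52.

Where does all this place the saddle point between the two ends? The saddle point is early.

Next, which partner gives electrons to which? I start with the frontier orbitals. The gap from the HOMO of partner A to the LUMO of partner B at B3LYP-D3(BJ)/def2-SVP, 3.9 eV, is smaller than the gap from the HOMO of partner B to the LUMO of partner A at B3LYP-D3(BJ)/def2-SVP, 7.9 eV. Then I check the charge itself. Partner A has given up 0.24 e of charge at the transition state, and partner B has taken up 0.24 e of charge at the transition state.

That settles the direction of flow, and I move on to energy. Unless the sentence names something else, read every energy as electronic energy at ωB97M-V/def2-TZVP on geometries from B3LYP-D3(BJ)/def2-SVP in the gas phase and every barrier as measured from the complex of the two partners. How high is the climb? The calculation gives a 3.0 kcal/mol barrier at ωB97M-V/def2-TZVP//B3LYP-D3(BJ)/def2-SVP in the gas phase, in electronic energy, above the complex of the two partners.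

What does a surrounding continuum do to that climb? I take the polar case. The barrier, counted from the separated molecules, rises by 2.5 kcal/mol on the way from the gas phase into the SMD (solvation model based on density) continuum model of acetonitrile, at B3LYP-D3(BJ)/def2-SVP, in electronic energy.

One question remains: where does the step end? Back in the gas phase, the computed path closes with a reaction energy of -66.3 kcal/mol at ωB97M-V/def2-TZVP//B3LYP-D3(BJ)/def2-SVP in the gas phase, in electronic energy, between the minima at the two ends of the path.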